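Start with what is drawn. The diene `C[C:9]1=[CH:5]C[CH:3]=[CH:1]1` is a five-membered ring with a methyl group on C9. C9 is joined to C5 and C1, so C5 is the diene end next to the methyl-bearing carbon, and C3 is the remote end, bonded to C1. One unlabelled ring carbon links C5 and C3. The alkene `O=C/[CH:6]=[CH:2]/Cl` has an aldehyde group on C6 and a chlorine on C2, trans to each other.

Two new bonds must form, and the diene ends can pair with the alkene carbons in two ways. The meta paths join C5 to C6 and C3 to C2, as in `C[C:9]1=[CH:5]C[CH:3]=[CH:1]1.O=C/[CH:6]=[CH:2]/Cl>>C[C:9]1=[CH:1][C@H:3]2C[C@@H:5]1[C@H:6](C=O)[C@H:2]2Cl`. The para paths join C5 to C2 and C3 to C6, as in `C[C:9]1=[CH:5]C[CH:3]=[CH:1]1.O=C/[CH:6]=[CH:2]/Cl>>C[C:9]1=[CH:1][C@H:3]2C[C@@H:5]1[C@@H:2](Cl)[C@@H:6]2C=O`. Each pairing goes by two names, exo and endo, which makes four products: exo meta `C[C:9]1=[CH:1][C@H:3]2C[C@@H:5]1[C@H:6](C=O)[C@H:2]2Cl`, endo meta `C[C:9]1=[CH:1][C@H:3]2C[C@@H:5]1[C@@H:6](C=O)[C@@H:2]2Cl`, exo para `C[C:9]1=[CH:1][C@H:3]2C[C@@H:5]1[C@@H:2](Cl)[C@@H:6]2C=O` and endo para `C[C:9]1=[CH:1][C@H:3]2C[C@@H:5]1[C@H:2](Cl)[C@H:6]2C=O`. In every product C9-C1 rises to a double bond, and C5-C9, C1-C3 and C6-C2 each drop to a single bond.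

The forecaster reasoned that the methyl group on C9 would make C5 the more nucleophilic end of the diene. It reasoned that C2 would be the more electrophilic end of the alkene. The forecaster argued that C5 with C2 and C3 with C6 should be the favoured match, and that this pairing would keep the aldehyde group away from the methyl-bearing carbon. The forecaster thought that overlap between the carbonyl and the forming ring should favour endo, so each exo path would sit a bit above its endo partner. The forecaster judged that the regiochemical effect would be larger than the endo-exo difference, so both para paths should lie below both meta paths.

What follows is electronic energy at ωB97M-V/def2-TZVP on geometries from B3LYP-D3(BJ)/def2-SVP in the gas phase wherever nothing else is named, with each barrier counted from the separated molecules. For the four barriers, the blind forecast that the barriers would rise in the order the endo para path, the exo para path, the endo meta path and the exo meta path does not hold: in rising order of the barrier in electronic energy above the separated molecules at ωB97M-V/def2-TZVP//B3LYP-D3(BJ)/def2-SVP in the gas phase: the endo para path, 11.2 kcal/mol, and the endo meta path, 12.2 kcal/mol, about the same; the exo para path, 13.6 kcal/mol, and the exo meta path, 14.2 kcal/mol, about the same.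

Now the gaps, pair by pair. The barrier in electronic energy above the separated molecules at ωB97M-V/def2-TZVP//B3LYP-D3(BJ)/def2-SVP in the gas phase of the endo para path and that of the endo meta path lie 1.0 kcal/mol apart, which counts as about the same. The endo para path and the endo meta path lie too close to name a winner. Two gaps remain for the notes. The barrier in electronic energy above the separated molecules at ωB97M-V/def2-TZVP//B3LYP-D3(BJ)/def2-SVP in the gas phase of the endo para path lies 2.4 kcal/mol below that of the exo para path. The barrier in electronic energy above the separated molecules at ωB97M-V/def2-TZVP//B3LYP-D3(BJ)/def2-SVP in the gas phase of the endo para path lies 3.0 kcal/mol below that of the exo meta path.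

On to the transition states themselves. By bond order is meant the Wiberg bond order in the IAO basis, by charge the IAO charge, at B3LYP-D3(BJ)/def2-SVP. The transition state is early in all four paths.

For the meta pairing, C5-C6 has covered 28% of the way to its product bond order at the transition state of the exo meta path, while C3-C2 has covered 46% of the way to its product bond order. Its endo counterpart reads C5-C6 has covered 19% of the way to its product bond order at the transition state of the endo meta path, while C3-C2 has covered 52% of the way to its product bond order. At the transition state of the exo meta path, C5-C6 is less advanced than C3-C2, and at the transition state of the endo meta path, C5-C6 is less advanced than C3-C2.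

With the partners swapped, C5-C2 has covered 47% of the way to its product bond order at the transition state of the exo para path, while C3-C6 has covered 25% of the way to its product bond order. For the endo version, C5-C2 has covered 50% of the way to its product bond order at the transition state of the endo para path, while C3-C6 has covered 19% of the way to its product bond order. At the transition state of the exo para path, C5-C2 is further along than C3-C6, and C5-C2 is further along than C3-C6 at the transition state of the endo para path.

Charges next, starting on the remote diene end: in rising order of the charge on C3 at the transition state: the endo meta path, -0.11 e, and the endo para path, -0.11 e, and the exo meta path, -0.11 e, about the same; the exo para path, -0.08 e. The alkene carbons come after that, and the calculation has C6 with a charge of -0.22 e at the transition state of the exo meta path beside C2 with a charge of -0.12 e. Then come C6 with a charge of -0.23 e at the transition state of the endo meta path beside C2 with a charge of -0.09 e. Then come C6 with a charge of -0.23 e at the transition state of the exo para path beside C2 with a charge of -0.11 e. Then come C6 with a charge of -0.25 e at the transition state of the endo para path beside C2 with a charge of -0.09 e.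

On the product side, in rising order of the reaction energy in electronic energy between the separate, relaxed molecules of the two sides at ωB97M-V/def2-TZVP//B3LYP-D3(BJ)/def2-SVP in the gas phase: the exo para path, -31.9 kcal/mol, and the endo meta path, -31.8 kcal/mol, and the endo para path, -31.8 kcal/mol, and the exo meta path, -31.7 kcal/mol, about the same.

One further set of barriers belongs in these notes. The calculation has a 7.6 kcal/mol barrier in electronic energy above the separated molecules at B3LYP-D3(BJ)/def2-SVP in the gas phase on the exo meta path. Next comes a 5.3 kcal/mol barrier in electronic energy above the separated molecules at B3LYP-D3(BJ)/def2-SVP in the gas phase on the endo meta path. Then comes a 6.4 kcal/mol barrier in electronic energy above the separated molecules at B3LYP-D3(BJ)/def2-SVP in the gas phase on the exo para path. Beside these stands a 4.6 kcal/mol barrier in electronic energy above the separated molecules at B3LYP-D3(BJ)/def2-SVP in the gas phase on the endo para path.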